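The ring in which the bonds change can be read from the drawn step `[CH2:4]=[NH+:8][CH2-:5].CCO[C:2]1=[CH:6]CCC1>>CCO[C@@:2]12CCC[C@@H:6]1[CH2:5][NH:8][CH2:4]2`: at the saddle point it holds five atoms, C4, N8, C5, C6 and C2. The step drawn here, read from left to right, is a 1,3-dipolar cycloaddition of an azomethine ylide to an alkene. The ring that holds the reacting double bond sits under the dipole's middle atom, and the group on that ring's reacting carbon points away from that atom.

On the left, N8 carries a hydrogen and the formal positive charge and stands between two carbons: C4, joined to it by a double bond, and C5, which carries the formal negative charge. The other molecule is a ring of five carbons. C2 and C6 share that ring's double bond, and C2 also bears the ethoxy group. Two new bonds must form, C4-C2 and C5-C6. C4-N8 drops to a single bond, and C2-C6 drops to a single bond. The product keeps the ring of five carbons and has a second ring of five atoms, which holds N8, now neutral. The two rings share C2-C6.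

The saddle point and the minima on both sides were optimised at B3LYP-D3(BJ)/def2-SVP in the gas phase, and every other level below is a single point on those geometries. How high is the barrier at the level of the geometry? What do PBE0-D3(BJ)/def2-SVP and PBE0-D3(BJ)/def2-TZVP give for this one saddle point? How far does each stand from the first value?

For what comes next, energies are given in electronic energy at B3LYP-D3(BJ)/def2-SVP in the gas phase and a barrier is counted from the separated molecules, unless something else is named. The step faces a 6.9 kcal/mol barrier in electronic energy above the separated molecules at B3LYP-D3(BJ)/def2-SVP in the gas phase. A single point with a second functional on the first basis set yields a 6.1 kcal/mol barrier in electronic energy above the separated molecules at PBE0-D3(BJ)/def2-SVP//B3LYP-D3(BJ)/def2-SVP in the gas phase. With that second functional and the next basis set, single points on those geometries yield an 8.3 kcal/mol barrier in electronic energy above the separated molecules at PBE0-D3(BJ)/def2-TZVP//B3LYP-D3(BJ)/def2-SVP in the gas phase.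

Now the reaction energies, in the same order of levels. The two sides of the step are separated by a reaction energy that comes to -62.2 kcal/mol in electronic energy between the separate, relaxed molecules of the two sides at B3LYP-D3(BJ)/def2-SVP in the gas phase. The first single point gives a reaction energy that comes to -71.2 kcal/mol in electronic energy between the separate, relaxed molecules of the two sides at PBE0-D3(BJ)/def2-SVP//B3LYP-D3(BJ)/def2-SVP in the gas phase. The second single point gives a reaction energy that comes to -67.5 kcal/mol in electronic energy between the separate, relaxed molecules of the two sides at PBE0-D3(BJ)/def2-TZVP//B3LYP-D3(BJ)/def2-SVP in the gas phase.

Each single-point barrier can now be set against the level of the geometry. For the second functional on the first basis set, in electronic energy in the gas phase, the change from B3LYP-D3(BJ)/def2-SVP to PBE0-D3(BJ)/def2-SVP//B3LYP-D3(BJ)/def2-SVP moves the barrier, counted from the separated molecules, by 0.8 kcal/mol: the two values count as about the same. For the next basis set, in electronic energy in the gas phase, the change from B3LYP-D3(BJ)/def2-SVP to PBE0-D3(BJ)/def2-TZVP//B3LYP-D3(BJ)/def2-SVP raises the barrier, counted from the separated molecules, by 1.4 kcal/mol.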